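The forecaster reasoned from the drawing alone, and its first thought was of which ends of the two molecules should pair up. The step as drawn is `Cl[C:1]#[N+:2][N-:8]c1ccccc1.OC[C:4]#[CH:6]>>OC[c:4]1[n:8](-c2ccccc2)[n:2][c:1](Cl)[cH:6]1`. As drawn, from left to right, this step is a 1,3-dipolar cycloaddition of a nitrile imine to an alkyne. Partner A is `Cl[C:1]#[N+:2][N-:8]c1ccccc1`, which bears C1, N2 and N8, and partner B is `[CH:6]#[C:4]CO`, which bears C4 and C6. In the drawing, C1 carries the chlorine, N8 carries the phenyl group and N2 stands between them. On the alkyne, C4 carries the hydroxymethyl group and C6 carries a hydrogen. C1 bonds to C6 and N8 bonds to C4, so a ring of five atoms closes, with N2 in it.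

The forecaster reasoned that C1 would be the more reactive end of partner A. It expected C6, the less substituted alkyne carbon, to join C1 most readily. C1-C6 should therefore be clearly the shorter contact at the transition state. The forecaster reasoned that N8-C4 would lag because a phenyl group would shield N8 and the hydroxymethyl group would stand on C4. The forecaster thought the chlorine and the phenyl group would each raise the barrier a little against a bare dipole. It reasoned that partner B would bring no activation of its own. It judged that the reactivity of the dipole and the pull of forming the ring should work against those costs. The forecaster concluded that the same pull should put the transition state early, with both forming bonds still long.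

Now for the optimised saddle point, starting with the carbon end. The structure has C1-C6 at 2.28 Å at the transition state. The forecast of 2.20 Å for C1-C6 is 0.08 Å shorter than the calculated value and counts as a hit. At the nitrogen end, the calculation has N8-C4 at 2.73 Å. The forecast of 2.55 Å for N8-C4 is 0.18 Å shorter than the calculated value. For scale, the finished ring has C1-C6 at 1.41 Å at the product end of the path and N8-C4 at 1.38 Å.

Lengths are one measure of progress, and bond orders are another. For those, the bond orders are of Wiberg's kind, in the IAO basis and the charges are IAO charges, at B3LYP-D3(BJ)/def2-SVP. The saddle point carries C1-C6 with a bond order of 0.22 at the transition state and N8-C4 with a bond order of 0.11. The bonds already present in the partners stand at that point with N2-N8 with a bond order of 1.40, C1-N2 with a bond order of 2.01 and C6-C4 with a bond order of 2.65. C1-C6 stands at 17% of its change in bond order, and N8-C4 stands at 9% of its change in bond order. The two forming bonds have made 13% of their change in bond order on average. The blind forecast that the transition state would be early holds: the saddle point is early. Along the path the bonds change in one stage, and along the path C1-C6 changes before N8-C4. The calculation also reports a synchronicity of 0.70 at the transition state.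

How much charge passes between the two molecules on the way up? The saddle point has a net charge of 0.02 e on partner A at the transition state and a net charge of -0.02 e on partner B at the transition state. As for the orbitals, the gap from the HOMO of partner B to the LUMO of partner A at B3LYP-D3(BJ)/def2-SVP, 5.0 eV, is smaller than the gap from the HOMO of partner A to the LUMO of partner B at B3LYP-D3(BJ)/def2-SVP, 6.5 eV.

Next comes the energy, the number a chemist planning this step wants most. Unless the sentence names something else, read every energy as free energy (low modes after Grimme, 1 atm) at ωB97M-V/def2-TZVP on geometries from B3LYP-D3(BJ)/def2-SVP in the gas phase and every barrier as measured from the complex of the two partners. Bending partner A into its saddle-point shape costs an electronic distortion energy of partner A of 7.4 kcal/mol at B3LYP-D3(BJ)/def2-SVP in the gas phase. The same job on partner B costs an electronic distortion energy of partner B of 3.5 kcal/mol at B3LYP-D3(BJ)/def2-SVP in the gas phase. Once the two bent molecules face each other, the calculation has an electronic interaction energy of -17.5 kcal/mol between the two distorted partners at the transition state at B3LYP-D3(BJ)/def2-SVP in the gas phase. Across the whole step, the ring closure comes with a reaction energy of -104.3 kcal/mol between the minima at the two ends of the path, in free energy (low modes after Grimme, 1 atm) at ωB97M-V/def2-TZVP//B3LYP-D3(BJ)/def2-SVP in the gas phase.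

That leaves the height of the climb itself. One set of structures, the saddle point and the minima on both sides as optimised at B3LYP-D3(BJ)/def2-SVP, gives a barrier in free energy (low modes after Grimme, 1 atm) above the complex of the two partners in the gas phase of 6.5 kcal/mol at B3LYP-D3(BJ)/def2-SVP, 7.6 kcal/mol at M06-2X/6-31G(d), 6.7 kcal/mol at PBE0-D3(BJ)/def2-TZVP, 9.3 kcal/mol at ωB97X-D/def2-SVP and 9.5 kcal/mol at ωB97M-V/def2-TZVP. The blind forecast of 14.0 kcal/mol for the barrier in free energy (low modes after Grimme, 1 atm) above the complex of the two partners at ωB97M-V/def2-TZVP//B3LYP-D3(BJ)/def2-SVP in the gas phase lies 4.5 kcal/mol over the calculated value.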